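`FC(F)(F)c1cccc[c:8]1[N+:2]#[C-:4]`

C8-C4 forms and C8-N2 breaks in the reaction `FC(F)(F)c1cccc[c:8]1[N+:2]#[C-:4]>>FC(F)(F)c1cccc[c:8]1[C:4]#[N:2]`. The step drawn here, read from left to right, is a rearrangement of an isocyanide to a nitrile.

The reactant is a benzene ring with two neighbouring substituents. One ring carbon, which bears no label, holds the trifluoromethyl group, with its three fluorine atoms on a single carbon. The adjacent ring carbon, C8, holds the isocyano group, and the remaining four ring carbons each carry a hydrogen. The isocyano group is attached to the ring through nitrogen: C8 is bonded to N2, N2 is joined by a triple bond to C4, and C4 is the terminal atom, bonded to nothing else. The drawing places a formal positive charge on N2 and a formal negative charge on C4. The molecule as a whole is neutral.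

C8-N2 breaks and C8-C4 forms, one bond of each kind. Both changes take place at the same ring carbon, and they involve the two atoms of the same group. N2 and C4 stay joined to one another by the triple bond, which is drawn on each side and stands outside the bonds that change. The trifluoromethyl group and the other ring atoms are drawn identically in reactant and product. Reactant and product are isomers.

What is new in the product is the attachment through carbon: C8 now bears C4, and N2 is the terminal atom of the cyano group, with no formal charge on either atom.

B3LYP-D3(BJ)/def2-SVP for energies, geometries and harmonic frequencies alike, an ideal gas at 298.15 K and 1 atm; in this class one molecule passes through the saddle point, and barriers count from the reactant at its lowest located minimum. Added here are the changes in zero-point energy and thermal enthalpy and the entropy term, which is minus the temperature times the change in entropy. The barrier goes from 42.8 kcal/mol in electronic energy to 41.5 kcal/mol in free energy: by -1.3 kcal/mol. In the 192 reactions counted for this class the median correction is -1.5 kcal/mol, four in five from -1.9 kcal/mol to -1.3 kcal/mol; here it lies at the upper end of that range. A margin of 0.4 kcal/mol around the electronic barrier less 1.5 kcal/mol took in at least four in five of these reactions: keep it for a further reaction. 42.8 kcal/mol less 1.5 kcal/mol leaves 41.3 kcal/mol; computed: 41.5 kcal/mol; the gap, 0.2 kcal/mol, lies inside the margin.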